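Look at this reaction with me: `C[CH2:7][CH3:8].NC(O)[C:3]#[CH:6]>>C[CH:7]=[CH2:8].NC(O)[CH:3]=[CH2:6]`. The forecaster thought of one closed-shell thermal event in a cyclic transition state. Two hydrogen atoms would pass from adjacent carbons of the alkane onto the two carbons of the triple bond.

Now read the structures for yourself. Partner A is `C[CH2:7][CH3:8]`, which bears H8, H7, C7 and C8, and partner B is `[CH:6]#[C:3]C(N)O`, which bears C3 and C6. In partner A, C7 bears H7 and the methyl group, and C8 bears H8. In partner B, C3 and C6 are the two ends of the triple bond, and C3 also bears the carbon that carries the amino and hydroxyl groups. What has to change? C3-H7 and C6-H8 form, C7-H7 and C8-H8 break, C7-C8 rises to a double bond and C3-C6 drops to a double bond. Follow the hydrogens around and the reacting atoms form a ring of six atoms: C7, H7, C3, C6, H8, C8.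

What would all that cost? The forecaster reasoned that the crux would lie in the unactivated alkane. It reasoned that breaking two strong carbon-hydrogen bonds at once would set the height of the barrier, and that neither partial charge nor radical character would find any stabilisation. The forecaster judged that the substituents would help only mildly.

And the breaking bonds? The forecaster expected the secondary C7-H7 to be somewhat weaker than the primary C8-H8. It reasoned that C7-H7 would therefore stretch a little further. Where on the path should the transition state lie? The forecaster reasoned that the height of the barrier and the energy released would place it near the middle.

Now put the forecast down and turn to the calculation, taking the geometry first. The optimised transition state has a single imaginary frequency of 1522i cm-1. How far do the two breaking bonds stretch? You start from C7-H7 at 1.10 Å at the reactant end of the path and C8-H8 at 1.10 Å. The first of the pair then stands as C7-H7 at 1.33 Å at the transition state. The forecast of 1.42 Å for C7-H7 was 0.09 Å too long, which counts as a hit. Its partner bond comes out as C8-H8 at 1.31 Å. The forecast of 1.38 Å for C8-H8 was 0.07 Å too long, which counts as a hit.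

What about the two forming bonds? Here you find C3-H7 at 1.37 Å and C6-H8 at 1.44 Å. They settle at C3-H7 at 1.10 Å at the product end of the path and C6-H8 at 1.09 Å.

Lengths are one view of the bonding, and bond orders give you another. By bond order is meant the Wiberg bond order in the IAO basis, by charge the IAO charge, at B3LYP-D3(BJ)/def2-SVP. The breaking pair carries a bond order of 0.50 for C7-H7 at the transition state and a bond order of 0.55 for C8-H8. The forming pair shows a bond order of 0.43 for C3-H7 and a bond order of 0.40 for C6-H8. The carbon-carbon bonds complete the set with a bond order of 1.28 for C7-C8 and a bond order of 2.32 for C3-C6.

Where does that leave the transition state? The four forming and breaking bonds have made 44% of their change in bond order on average, with a synchronicity of 0.97 at the transition state. The blind forecast that the transition state would be central holds: this is a central transition state. And the path as a whole? Along the path the bonds change in one stage, and along the path C7-H7 and C8-H8 change together.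

Which way does charge move? Partner A has given up 0.15 e of charge at the transition state, and partner B has taken up 0.15 e of charge at the transition state. Which pair of frontier orbitals stands closer? The gap from the HOMO of partner B to the LUMO of partner A at B3LYP-D3(BJ)/def2-SVP, 8.6 eV, is smaller than the gap from the HOMO of partner A to the LUMO of partner B at B3LYP-D3(BJ)/def2-SVP, 9.5 eV.

That brings you to the energies. The level is ωB97M-V/def2-TZVP//B3LYP-D3(BJ)/def2-SVP in the gas phase and the energies are given in electronic energy, unless something else is named; a barrier is counted from the separated molecules. What do the partners pay for taking up this geometry? The electronic distortion energy of partner B at B3LYP-D3(BJ)/def2-SVP in the gas phase, 20.9 kcal/mol, is smaller than that of partner A, 41.6 kcal/mol. Set against that stands an electronic interaction energy of -25.2 kcal/mol between the two distorted partners at the transition state at B3LYP-D3(BJ)/def2-SVP in the gas phase. Across the whole step you have a reaction energy in electronic energy between the separate, relaxed molecules of the two sides at ωB97M-V/def2-TZVP//B3LYP-D3(BJ)/def2-SVP in the gas phase that comes to -14.3 kcal/mol.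

And how high is the climb? On the geometries optimised at B3LYP-D3(BJ)/def2-SVP, the saddle point's and those of the minima on both sides, the barrier in electronic energy above the separated molecules in the gas phase comes to 37.4 kcal/mol at B3LYP-D3(BJ)/def2-SVP, 46.4 kcal/mol at M06-2X/def2-TZVP and 46.5 kcal/mol at ωB97M-V/def2-TZVP. The blind forecast of 65.0 kcal/mol for the barrier in electronic energy above the separated molecules at ωB97M-V/def2-TZVP//B3LYP-D3(BJ)/def2-SVP in the gas phase was 18.5 kcal/mol too high.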